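Bonds to make and break in the step `Fc1ccccc1[CH2:5][CH2:6][O:9][CH:7]=[O:3]>>[OH:3][CH:7]=[O:9].Fc1ccccc1[CH:5]=[CH2:6]`: H5-O3 forms, H5-C5 breaks, C6-O9 breaks.

The step drawn here, read from left to right, is an ester pyrolysis (syn elimination of an acid from a carboxylic or carbonic ester).

The left side is one molecule, `[O:3]=[CH:7][O:9][CH2:6][CH2:5]c1ccccc1F`, a formate ester: C7 carries one hydrogen, a double bond to O3 and a single bond to O9, and O9 links it to the two-carbon chain through C6. C6 is a methylene carbon bonded to O9 and C5. C5 is a methylene carbon as well, holding H5 and a second hydrogen, and it is bonded directly to the benzene ring, whose fluorine stands ortho to that point of attachment. The right side has two molecules: formic acid, `[O:9]=[CH:7][OH:3]`, and the fluorostyrene `[CH2:6]=[CH:5]c1ccccc1F`. H5 passes from C5 to O3, and O9 leaves C6. C5-C6 rises to a double bond, the vinyl group on the ring. O9-C7 rises to a double bond and C7-O3 drops to a single bond: O3 is the hydroxyl oxygen of the acid, O9 its carbonyl oxygen. At the transition state the reacting atoms H5, C5, C6, O9, C7 and O3 form a ring of six atoms.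

By reaction energy is meant the difference between the separate, relaxed molecules of the two sides; only the level of the energy changes: the geometries are those of B3LYP-D3(BJ)/def2-SVP; the comparison is of electronic energies in the gas phase. The reaction energy of this step is 14.3 kcal/mol at B3LYP/def2-SVP, 18.8 kcal/mol at B3LYP-D3(BJ)/def2-SVP, a shift of +4.5 kcal/mol. For this class (220 counted steps), the median shift is +4.8 kcal/mol, with eight of ten between +3.9 kcal/mol and +6.5 kcal/mol; among those counted, this step lies inside that span. Given a further step of the class, the reaction energy at B3LYP-D3(BJ)/def2-SVP is estimated as the one at B3LYP/def2-SVP plus 4.8 kcal/mol, give or take 1.7 kcal/mol, that span's farthest reach from its median; the margin tells how well the one level can stand in for the other in this class, not how accurate either is. For this step the rule yields 14.3 kcal/mol plus 4.8 kcal/mol, that is 19.1 kcal/mol, where B3LYP-D3(BJ)/def2-SVP gives 18.8 kcal/mol; the difference, 0.3 kcal/mol, is inside the margin.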